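`COC(=O)[C:1](C#N)=[N+:5]=[N-:4].C[Se][CH:8]=[CH2:7]`

How far along its path does the saddle point of this step lie, and where does that stand among steps of its class?

Start with the ring of atoms in which the bonds change: at the saddle point the five reacting atoms C1, N5, N4, C8 and C7 stand in a ring, and the reaction that brings them there is this one: `COC(=O)[C:1](C#N)=[N+:5]=[N-:4].C[Se][CH:8]=[CH2:7]>>COC(=O)[C@@:1]1(C#N)[N:5]=[N:4][C@H:8]([Se]C)[CH2:7]1`.

As drawn, from left to right, this step is a 1,3-dipolar cycloaddition of a diazo compound to an alkene.

Let us read the two molecules atom by atom. The diazo compound is `COC(=O)[C:1](C#N)=[N+:5]=[N-:4]`. Its chain of three atoms runs C1, N5, N4: C1 is double-bonded to N5, N5 carries a formal plus charge and is double-bonded to N4, and N4 carries a formal minus charge and stands at the end of the chain. C1 bears no hydrogen; its two other bonds go to the carbon of a methyl ester group and to the carbon of a cyano group. Both groups therefore sit directly on a reacting atom.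

The alkene is `[CH2:7]=[CH:8][Se]C`. Its double bond joins C8 and C7. C8 bears one hydrogen and a methylseleno group, with the selenium bonded straight to C8. C7 is a methylene end with two hydrogens and no other group.

Now pair the ends. Two bonds form: C1-C7 joins the carbon end of the diazo chain to the methylene end of the alkene, and N4-C8 joins the nitrogen end of that chain to the carbon that bears selenium. C1-N5 drops to a single bond, and C7-C8 drops to a single bond. N5-N4 is drawn double on both sides of the arrow.

Read the product, `COC(=O)[C@:1]1(C#N)[CH2:7][C@@H:8]([Se]C)[N:4]=[N:5]1`, round its ring: C1, N5, N4, C8, C7, then back to C1, which gives a ring of five, with three carbons and two nitrogens. C1 now has four single bonds: to N5, to C7, to the ester carbon and to the cyano carbon. C8 keeps its hydrogen and its methylseleno group and is bonded to N4 and C7. C7 is a ring methylene linking C1 and C8. C1 and C8 are both drawn as stereocentres.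

How far a bond has come means the share that it has made of its change in Wiberg bond order between the path's two ends; energies are electronic, at B3LYP-D3(BJ)/def2-SVP, in the gas phase, counted from the complex of the two partners. 25.9 kcal/mol up to the saddle point, -14.0 kcal/mol from end to end of the path. The saddle point has C1-C7 at 2.18 Å (bond order 0.38) and N4-C8 at 2.12 Å (bond order 0.39). At the saddle point the two forming bonds have come 39% of their way on the mean; its class, 657 steps computed alike, has a median of 34%, with eight of ten from 27% to 39%: this step lies at the upper edge of that span, within a point of its end. Of these steps the half with a reaction energy of -23.3 kcal/mol or under has its saddle points at a median of 32%, the other half at 37%: in this class the bonds have come less far at the saddle points of the more downhill steps; this step is of the less downhill half. Three classes computed alike, in the order of their median reaction energies, each with that median and with the median of how far the bonds have come at its saddle points: a 1,3-dipolar cycloaddition of an azide to an alkyne, 145 steps: -66.6 kcal/mol, 22%; this step's class, 657 steps: -23.3 kcal/mol, 34%; a [2+2] cycloreversion of a beta-lactone to a ketene and a carbonyl compound, 143 steps: +25.4 kcal/mol, 62%. Eight of ten or more of the steps of this step's class keep within 7 points of its median; allow for as much on a next step of the class; less far the more downhill that next step is. For steps of this kind the more reliable ωB97M-V/def2-TZVP puts the reaction energy about 8 kcal/mol lower than B3LYP-D3(BJ)/def2-SVP does, which would make it about -22 kcal/mol for this step. At ωB97M-V/def2-TZVP the median reaction energy for this step's class would be about -31 kcal/mol in place of -23.3 kcal/mol.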